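In the reaction `[H]/N=[C:2]1\[O:8][CH2:5][C@@H:1]1N>>N[CH:1]=[CH2:5].N=[C:2]=[O:8]`, an amino group sits on C1 and an imino group sits on C2, drawn as a double bond from C2 to an exocyclic nitrogen that bears one hydrogen. The bonds that change in this step: a carbon-carbon bond breaks, a carbon-oxygen bond breaks, a carbon-carbon single bond becomes a double bond and a carbon-oxygen single bond becomes a double bond; the members of its class, steps that start from one molecule, drawn from two public data sets and recomputed here, share this pattern. The class takes in which changing bonds share an atom and leaves out all else in a structure; in size the members go up to 9 non-hydrogen atoms. The reactant is a four-membered ring of C2, O8, C5 and C1, joined in that sequence and closed by the bond from C1 to C2, with O8 as its one ring heteroatom. C1 carries one hydrogen beside its amino group and is the one stereocentre of the reactant. C5 is a methylene carbon, bonded to C1 and O8. C2 bears no hydrogen. Two ring bonds break, and these two share no atom: C1-C2 breaks and C5-O8 breaks. At the saddle point the reacting atoms form a ring of four atoms. C1-C5 rises to a double bond, giving aminoethene, in which C1 bears the amino group and one hydrogen and C5 is a methylene end. O8-C2 rises to a double bond, giving isocyanic acid, in which C2 bears two double bonds, one to O8 and one to the nitrogen. Barriers from the minimum at the reactant end of the path, in electronic energy, in the gas phase, on geometries optimised at B3LYP-D3(BJ)/def2-SVP. This step's barrier reads 52.0 kcal/mol at B3LYP/def2-SVP and 51.1 kcal/mol at B3LYP-D3(BJ)/def2-SVP, a move by -0.9 kcal/mol. The class's own record, 99 steps computed alike: a median move of -0.5 kcal/mol, eight of ten from -0.8 kcal/mol to -0.2 kcal/mol: this step lies under the lower end of that span. For a next step of this class computed alike, add the class's median to its barrier at B3LYP/def2-SVP and allow 0.3 kcal/mol either way for the barrier at B3LYP-D3(BJ)/def2-SVP: it held in eight of ten or more of these steps. Taken as it is, this step's barrier at B3LYP/def2-SVP misses the one at B3LYP-D3(BJ)/def2-SVP by 0.9 kcal/mol; adding the median gives 51.5 kcal/mol and leaves 0.4 kcal/mol: outside the allowance. This step belongs to the 99 steps counted.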